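I begin with the drawing: `[nH]1c(nc2c1c(ccc2)CN)C[N:8](C)[C@H]1CCCc2cccnc21.[CH3:4][Br:3]>>C(c1nc2cccc(c2[nH]1)CN)[N+:8]([C@@H]1c2c(cccn2)CCC1)([CH3:4])C.[Br-:3]`. N8 carries three carbon groups: a methyl, a methylene tied to the ring carbon between the two nitrogens of the fused imidazole, and a ring carbon with one hydrogen, which stands next to a pyridine ring. N8 carries no hydrogen. C4 carries three hydrogens and Br3. The aminomethyl group appears unchanged on both sides. N8-C4 forms. C4-Br3 breaks. In the products N8 bears a positive charge and the bromide stands alone.

What happens here is a halide displacement at carbon by a tertiary amine.

I have two questions. How high is the barrier of this step? And what does that height mean, when one saddle point can carry several numbers?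

I need a convention before any energy: numbers mean gas-phase electronic energy, measured from the isolated molecules, save where noted. Behind both energies and geometries stands the neural network potential OrbMol v2.

I take the bare electronic energy now. The step has a 20.6 kcal/mol barrier above the separate molecules, in electronic energy. The path was followed from one starting conformer.

Next on my list is free energy. The treatment of low modes after Grimme places the entropy of each vibration between that of a harmonic oscillator and that of a free rotor, the softer the vibration the closer to the rotor, while zero-point energy and enthalpy stay harmonic. On that footing this step has a 36.0 kcal/mol barrier above the isolated molecules, in free energy (1 atm, 298 K, low modes treated after Grimme). Free energy instead of electronic energy lifts the barrier from the separated molecules by 15.4 kcal/mol.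

Now I turn to the reference. Two molecules offer two of them: apart, or in contact. I switch to the second. The step now has a 27.9 kcal/mol barrier above the two partners' complex, in electronic energy. From the partners' complex the electronic barrier is 7.3 kcal/mol higher than from the separate molecules. I switch kind again, and the step has a 31.7 kcal/mol barrier above the partners' complex, in free energy. The potential stands in for ωB97M-V/def2-TZVPD.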